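Begin at the reactant end of the path, before any bond has started to change: two intact molecules are present, an alcohol and an imine. The reaction as drawn is `Fc1ccccc1[CH2:6][OH:4].C/[CH:1]=[N:7]/C>>Fc1ccccc1[CH:6]=[O:4].C[CH2:1][NH:7]C`. The step drawn here, read from left to right, is an uncatalysed transfer of two hydrogens from an alcohol to an imine.

What does the alcohol bring to the reacting atoms? The alcohol is `Fc1ccccc1[CH2:6][OH:4]`, a benzyl alcohol with a fluorine on its benzene ring. Its carbon C6 bears four things: the hydroxyl oxygen O4 with its hydrogen H4, the hydrogen H6, a second hydrogen that carries no label, and the ring. The fluorine sits on the ring carbon next to the one that bears C6.

What does the imine bring? The imine is `C/[CH:1]=[N:7]/C`, a small molecule with a double bond between C1 and N7. C1 bears one methyl group and one hydrogen. N7 bears one methyl group and no hydrogen. The imine has two atoms ready to take up a hydrogen, C1 at one end of the double bond and N7 at the other.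

Which hydrogen goes where? H4 passes from oxygen to nitrogen: the O4-H4 bond breaks and the H4-N7 bond forms. H6 passes from carbon to carbon: the H6-C6 bond breaks and the H6-C1 bond forms. Two bonds form and two break, all in the same step.

What becomes of the bonds between the heavy atoms? With both of its hydrogens gone, the alcohol carbon and oxygen remain joined, and C6-O4 rises to a double bond. On the other partner, C1-N7 drops to a single bond.

What stands at the product end? The alcohol has become the aldehyde `Fc1ccccc1[CH:6]=[O:4]`, in which C6 keeps its unnamed hydrogen. The imine has become the secondary amine `C[CH2:1][NH:7]C`, in which N7 bears the former H4, a methyl group and an ethyl group. C1 is now the methylene carbon of that ethyl group, with the former H6 on it. The fluorinated ring stays on C6, and the two methyl groups stay where they were, one on C1 and one on N7, from one end of the path to the other.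

Counted from the complex of the two partners, the energies are electronic, at B3LYP-D3(BJ)/def2-SVP in the gas phase; how far a bond has come is measured by the share made of its change in Wiberg bond order from end to end of the path. The barrier comes to 31.3 kcal/mol, the reaction energy to +0.9 kcal/mol. The saddle point has H6-C1 at 1.55 Å (bond order 0.30), H4-N7 at 1.13 Å (bond order 0.62), H6-C6 at 1.26 Å (bond order 0.61) and O4-H4 at 1.40 Å (bond order 0.27). At the saddle point the four forming and breaking bonds have come 49% of their way on the mean; its class, 38 steps computed alike, has a median of 52%, with eight of ten from 49% to 56%: this step lies at the lower edge of that span, within a point of its end. Up to a reaction energy of +2.2 kcal/mol, their median, these steps make up the less uphill half, with saddle points at a median of 50%; the other half at 53%: in this class the bonds have come less far at the saddle points of the less uphill steps; this step is of the less uphill half. Over 116 classes computed alike the classes' saddle points lie at a median of 27% in the most downhill third of the classes, by their median reaction energies (-107.7 kcal/mol to -31.9 kcal/mol), of 40% in the middle third and of 51% in the third at the uphill end (-6.0 kcal/mol to +37.8 kcal/mol); this step's class, at +2.2 kcal/mol, stands in the last third; for related steps textbooks know this direction, the more downhill the earlier the saddle point, as the Hammond postulate. On a next step of this step's class allow for 4 points to either side of the class's median: eight of ten or more of its steps lie within that; less far the less uphill that next step is.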